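`CC/[CH:3]=[CH:8]/[CH:6]=[CH2:2].N#C[C:1]#[CH:5]>>CC[C@H:3]1[CH:8]=[CH:6][CH2:2][C:1](C#N)=[CH:5]1`

`O=[N+]([O-])/[CH:3]=[CH:8]/[CH:6]=[CH2:2].N#C[C:1]#[CH:5]>>N#C[C:1]1=[CH:5][C@H:3]([N+](=O)[O-])[CH:8]=[CH:6][CH2:2]1`

Each of the two reactions drawn here, read from left to right, is a Diels-Alder reaction with an alkyne as the dienophile.

The ethyl member and the nitro member share one dienophile and one four-carbon diene chain. The dienophile, cyanoacetylene, is an alkyne whose triple bond C1-C5 bears a cyano group on C1 and a hydrogen on C5. The diene chain runs C2, C6, C8, C3, with double bonds C2-C6 and C8-C3 joined by the single bond C6-C8, and C2 is an unsubstituted methylene end. In both members two bonds form, C2-C1 and C3-C5, and none breaks. C2-C6 drops to a single bond, C8-C3 drops to a single bond, C6-C8 rises to a double bond, and the triple bond C1-C5 becomes a double bond. The one group that differs stands on C3, at the opposite end of the diene from C2, directly on an atom that gains a bond. In the ethyl member it is an ethyl group, joined to C3 through its methylene carbon; in the nitro member it is a nitro group, joined to C3 through a formally positive nitrogen that also bears one formally negative oxygen. Each product is a six-membered carbon ring in which C2 is a methylene carbon, C1 bears the cyano group, and C3 is a stereocentre with one hydrogen and the varied group.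

Which barrier is the lower is said only for gaps over 1.0 kcal/mol; either member's barrier starts from the separated molecules; each structure is the one optimised in the gas phase, with the solvent model added by a single-point calculation; the kind of energy and the level stay the same throughout: electronic energy, at B3LYP-D3(BJ)/def2-SVP.

The ethyl member comes to a barrier of 13.4 kcal/mol in the gas phase, the nitro member to one of 15.0 kcal/mol, a gap of 1.6 kcal/mol with the ethyl member as the lower.

In a conductor-like polarizable continuum model of toluene the barrier is 13.1 kcal/mol for the ethyl member and 15.4 kcal/mol for the nitro member, a gap of 2.3 kcal/mol with the ethyl member as the lower.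

Set against the gas phase, the conductor-like model of toluene moves the ethyl member's barrier by -0.3 kcal/mol and the nitro member's by +0.4 kcal/mol; the gap, the nitro member's barrier less the ethyl member's, goes from +1.6 kcal/mol to +2.3 kcal/mol: a move of 0.7 kcal/mol.

For the 210 pairs counted in this class, which 233 reactions make up, barriers move by 0.3 kcal/mol in the median, gaps by 0.2 kcal/mol, each taken without its sign; in eight of ten pairs the gap moves by 0.5 kcal/mol at most; where the gap is called in the gas phase, in 135 pairs, the order holds in the conductor-like model of toluene in 126, turns in none and is too close to call in 9; this pair is among those counted.

Where a further pair of the class comes in, what the gap is in the gas phase serves as the estimate in the conductor-like model of toluene, and eight of ten stay within 0.5 kcal/mol of that; the barriers themselves move somewhat further: 0.3 kcal/mol in the median against 0.2 kcal/mol, less than twice as far; these numbers leave aside how near the continuum model comes to the truth.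

Worked on this pair: a move of 0.7 kcal/mol, beyond the allowance of 0.5 kcal/mol; and the order stands: the lower barrier is the ethyl member's in the gas phase and in the conductor-like model of toluene.

How often such an estimate holds was counted on some computed cases of the class; for further cases it may hold less often.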